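`[Pd:5]<-1([Br:2])(<-[CH:1](C(OC)=O)=[CH2:3]1)([c:6]1cc(cc(Cl)c1)N1C(O[C@](C)(C1=O)C(C)=C)=O)<-[C:4]1N(C)C(=C(N1C)C)C>>[Pd:5]<-12([Br:2])(<-[C:4]3N(C)C(C)=C(N3C)C)<-[cH]3[c:6]1([CH2:3][C@H:1]2C(=O)OC)cc(cc3Cl)N1C([C@](C(=C)C)(OC1=O)C)=O`

Start at the far end of the drawing, with the oxazolidinedione ring, where one ring carbon carries a methyl and an isopropenyl group. The ring nitrogen joins a benzene ring that also holds a chlorine, and that benzene ring reaches the metal through C6. Methyl acrylate also sits on Pd5, held through C1, which bears the ester, and C3, the terminal methylene. At the start Pd5 bears a tetramethyl imidazolylidene carbene and bromide. Behind coordinates and energies stands a neural network potential, OrbMol v2. Arrows mark ligand atoms that lend electrons to the metal, and arrows from neighbouring carbons stand together for one side-on hold. The step is an insertion of an alkene into a bond between palladium and an aryl carbon. In the drawing C6-C3 forms while Pd5-C3 breaks and Pd5-C6 loosens; C1-C3 drops from a double to a single bond, and Pd5-C1 becomes an ordinary single bond. At the start C6 stands across Pd5 from Br2, at the end C1 from C4; forms with the ligands rearranged were not examined.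

The drawing leaves some things open. How far apart do C6 and C3 begin, and how far along is the new bond at the top? Does Pd5 let go of C3 early or late? What becomes of the acrylate carbons, and what holds the moved ring at the end? Do the bromide and the carbene take part?

Begin with the alkene: at the start the alkene already lies near the plane of the other ligands, and the cost of turning it from an upright form is not counted. C6-C3 is 2.77 Å in the starting form, 1.97 Å at the top of the barrier and 1.52 Å in the final form. In the starting form Pd5-C3 is 2.30 Å, at the top of the barrier 2.30 Å, in the final form 2.72 Å. Pd5-C6 passes from 2.03 Å in the starting form to 2.10 Å at the top of the barrier. In the starting form C1-C3 is 1.36 Å, at the top of the barrier 1.43 Å, in the final form 1.52 Å. Pd5-C1 runs from 2.12 Å at the top of the barrier to 2.08 Å in the final form. At the end the ring that moved is held side-on by Pd5, through C6 and a neighbouring carbon, drawn as two arrows.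

Now the two spectators on the metal. Pd5-Br2 comes to 2.45 Å at the top of the barrier, against 2.52 Å in the starting form and 2.43 Å in the final form. Pd5-C4 passes from 1.99 Å in the starting form to 2.03 Å at the top of the barrier and to 2.06 Å in the final form.

On to the energies. OrbMol v2 approximates ωB97M-V/def2-TZVPD, and a small network trained at that level on like steps corrected the electronic energies. At the top of the barrier the angle C4-Pd5-Br2 comes to 89°; it is 87° in the starting form and 88° in the final form. Barriers count from the first minimum, in gas-phase electronic energy. The profile carries a 14.1 kcal/mol barrier. The barrier belongs to a single initial conformer. The step ends 10.0 kcal/mol below its start. The same profile gives 24.1 kcal/mol for the reverse step. The earlier and later steps of the cycle were not computed.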